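`C[C:4](=[CH2:3])[CH2:1][C:6](C)(C)[CH:7](C)N`

Reading the drawing before anything else: C7 carries an amino group, a methyl group and the hydrogen H7; next door, C6 is a quaternary carbon with two methyl groups; and a methylene, C1, links C6 to C4, an alkene carbon with a methyl group of its own and a double bond out to the terminal methylene C3. The step as drawn: `C[C:4](=[CH2:3])[CH2:1][C:6](C)(C)[CH:7](C)N>>C[C:4]([CH3:3])=[CH2:1].C[C:7](N)=[C:6](C)C`. Sorted by what happens to the bonds, this step stands with steps that start from one molecule, from two public data sets, recomputed alike, in which likewise a carbon-hydrogen bond forms, a carbon-carbon bond breaks, a carbon-hydrogen bond breaks, two carbon-carbon single bonds become double bonds and a carbon-carbon double bond becomes a single bond. The sorting looks at the changing bonds and at which of them share an atom, at nothing beyond in the molecule; the members hold up to 10 non-hydrogen atoms. The reactant is one neutral open-chain molecule, an amine with a terminal alkene, nine carbons and one nitrogen; two neutral molecules come out of it. H7 leaves C7 and lands on the methylene end: C7-H7 breaks, C3-H7 forms, and C3 ends up as a methyl group on C4. C3-C4 drops to a single bond. The skeleton comes apart at C6-C1, which breaks. C4-C1 rises to a double bond, leaving C1 as a methylene end on a carbon with two methyl groups: that is the four-carbon product. C7-C6 rises to a double bond, whose two ends bear an amino and a methyl group on C7 and two methyl groups on C6: that is the five-carbon product. At the saddle point the reacting atoms H7, C3, C4, C1, C6 and C7 form a ring of six atoms. The geometries come from B3LYP-D3(BJ)/def2-SVP; the barriers, electronic energies in the gas phase, count from the minimum at the reactant end of the path. This step's barrier is 51.6 kcal/mol at B3LYP-D3(BJ)/def2-SVP and 59.8 kcal/mol at ωB97M-V/def2-TZVP: it moves by +8.2 kcal/mol. That move has a median of +6.9 kcal/mol in its class (50 steps computed alike) and runs from +5.2 kcal/mol to +10.1 kcal/mol in eight of ten: this step lies inside that span. What to allow for on a next step of this class computed alike: 3.2 kcal/mol around the barrier at B3LYP-D3(BJ)/def2-SVP with the class's median added, as in eight of ten or more of these steps. This step itself: 51.6 kcal/mol at B3LYP-D3(BJ)/def2-SVP against 59.8 kcal/mol at ωB97M-V/def2-TZVP, 8.2 kcal/mol apart; with the median added 58.5 kcal/mol, 1.3 kcal/mol apart: within the allowance. This step belongs to the 50 steps counted.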